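The ring of atoms in which the bonds change belongs to the reaction `CN1C[NH:4][C:2]1(C)[N:8]=[C:7]=O>>CN1C[NH:4][C:7](=O)[N:8]=[C:2]1C`: at the saddle point N4, C2, N8 and C7 form a ring of four atoms. The steps classed with this one are steps that start from one molecule, taken from a public data set and computed anew; they share one pattern of bonds with it: a carbon-nitrogen bond forms, a carbon-nitrogen bond breaks, a carbon-nitrogen single bond becomes a double bond and a carbon-nitrogen double bond becomes a single bond. Membership goes by the changing bonds and by which of them share an atom, not by what else the molecule bears; the largest member has 10 non-hydrogen atoms.

The reactant is a saturated four-membered ring of two nitrogens and two carbons, running from the nitrogen that bears a methyl group through a methylene carbon to N4, which bears a hydrogen, and on to C2, which closes back onto the methylated nitrogen. C2 carries a methyl group and, outside the ring, an isocyanate group attached through N8; N8 is doubly bound to C7, and C7 is doubly bound to oxygen. In the step, N4-C7 forms and N4-C2 breaks, while C7-N8 drops to a single bond and C2-N8 rises to a double bond. The product is a six-membered ring. In it C7 is a carbonyl carbon standing between N4 and N8, N4 bears its hydrogen beside the new bond to C7, and C2 bears the methyl group and the methylated nitrogen beside its double bond to N8, which carries no hydrogen.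

The two barriers told here count from the minimum at the reactant end of the path; in this class one molecule passes through the saddle point; all at B3LYP-D3(BJ)/def2-SVP in the gas phase, the geometries and harmonic frequencies too. Vibrations keep half a quantum each even at absolute zero: the zero-point energy; its change on the way to the saddle point goes into the barrier. A correction of -1.0 kcal/mol leads from this step's barrier of 35.2 kcal/mol in electronic energy to 34.2 kcal/mol with zero-point energy. 99 steps counted for the class: a median correction of -1.6 kcal/mol, four in five between -2.5 kcal/mol and -0.8 kcal/mol; this step's correction lies inside that range. A margin of 0.9 kcal/mol around the electronic barrier less 1.6 kcal/mol took in at least four in five of these steps: keep it for a further step. Here: 35.2 kcal/mol less 1.6 kcal/mol leaves 33.6 kcal/mol, against 34.2 kcal/mol computed: 0.6 kcal/mol apart, inside the margin.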